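What has to be made and broken in `[H]/N=[N:1]/[CH:2](C)C.N[CH:9]=[O:5]>>[H]/N=[N:1]\[CH:9](N)[O:5][CH:2](C)C`?

Two bonds have to be made, N1-C9 and C2-O5, and one has to be broken, C2-N1, while C9-O5 drops to a single bond, all in the same step. The steps of its class are taken from two public data sets and computed anew: those in which the same pattern of bonds between the same elements forms, breaks and changes in order.

Let us take the two molecules in turn. The first is a diazene: two nitrogens joined by a double bond, with a hydrogen on one of them and an isopropyl group on the other. The nitrogen with the isopropyl group is N1, and the carbon attached to it is C2. So C2 carries one hydrogen, two methyl groups and N1. As drawn, the hydrogen and the isopropyl group stand trans across the nitrogen-nitrogen double bond. The second molecule is formamide. Its carbon, C9, carries one hydrogen and an amino group and is doubly bonded to its oxygen, O5. Both molecules are open chains, and neither carries a formal charge.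

The four reacting atoms are therefore N1, C2, O5 and C9. At the saddle point they form a ring of four atoms, running from N1 to C2, on to O5, on to C9 and back to N1.

In the product the isopropyl group stands on O5, and C9 bears N1, O5, the amino group and its hydrogen, all through single bonds. The nitrogen-nitrogen double bond is still present, with its hydrogen in place, and as drawn that hydrogen and C9 stand cis across it.

Geometries from B3LYP-D3(BJ)/def2-SVP; on them electronic energies in the gas phase, barriers from the separated molecules.

-5.4 kcal/mol: by so much this step's barrier moves from B3LYP/def2-SVP, 66.1 kcal/mol, to B3LYP-D3(BJ)/def2-SVP, 60.7 kcal/mol.

The class's own record, 121 steps computed alike: a median move of -5.4 kcal/mol, eight of ten from -7.3 kcal/mol to -4.1 kcal/mol: this step lies inside that span.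

A next step of this class computed alike: its barrier at B3LYP/def2-SVP plus the class's median, give or take 1.9 kcal/mol, is what to expect at B3LYP-D3(BJ)/def2-SVP: it held in eight of ten or more of these steps.

For this step the sum is 60.7 kcal/mol and the barrier at B3LYP-D3(BJ)/def2-SVP 60.7 kcal/mol: 0.0 kcal/mol apart, within the allowance; with nothing added the two barriers lie 5.4 kcal/mol apart; this step is itself among the 121 steps counted.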